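`C[N:6]=[O:7].O=[C:5](O)[CH3:1]`

Let us read the board slowly. N6 carries a methyl group and a double bond to O7, and C5 carries the methyl carbon C1, a carbonyl oxygen and a hydroxyl group. The two partners are `C[N:6]=[O:7]` and `O=[C:5](O)[CH3:1]`, and the change as drawn is `C[N:6]=[O:7].O=[C:5](O)[CH3:1]>>C[N:6]([O:7][C:5](=O)O)[CH3:1]`. N6-C1 forms, O7-C5 forms, C1-C5 breaks, and N6-O7 drops to a single bond. At the transition state the reacting atoms form a ring of four atoms.

What should we make of this from the drawing alone? The forecaster reasoned that neither partner was activated for this change. It argued that C1-C5 would break with no charge stabilisation from the surroundings. It expected a barrier well above what an ordinary polar addition costs. The forecaster mistook C5 for the only electrophilic site, though the nitroso nitrogen N6 is electrophilic too. It expected the lone pair of O7 to reach C5 first and to weaken C1-C5. Only then would the methyl group swing from C5 to N6, with C1-C5 breaking and N6-C1 forming in concert. The forecaster concluded that O7-C5 would change before the other two bonds. It concluded that the path would run in two stages, an addition and then a migration. It expected the single transition state to be late, with C1-C5 largely broken.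

Now to the calculation, where barriers are counted from the complex of the two partners; unless something else is named they are given in electronic energy, in the gas phase, at B3LYP-D3(BJ)/def2-SVP. Throughout, bond orders are Wiberg bond orders in the IAO basis and charges are IAO charges.

We put our finger on N6-C1, O7-C5 and C1-C5. 26% into the stretch of the path in which the bonds change, the electronic energy at B3LYP-D3(BJ)/def2-SVP in the gas phase stands at 73.6 kcal/mol above the complex of the two partners; N6-C1 is 2.14 Å long (bond order 0.14), O7-C5 is 1.97 Å long (0.14), C1-C5 is 1.83 Å long (0.73).

Where does the transition state lie? The transition state comes at 43% of the stretch of the path in which the bonds change. On the character of that saddle point, the blind forecast that the transition state would be late does not hold: judged by how far the bond changes have come at the transition state, 45% on average (under 40% early, over 60% late), the transition state is central; the per cent of the stretch says where it lies on the way, which is another measure.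

How high does it stand? The climb comes out as a 94.4 kcal/mol barrier in electronic energy above the complex of the two partners at ωB97M-V/def2-TZVP//B3LYP-D3(BJ)/def2-SVP in the gas phase, beside an 89.5 kcal/mol barrier in electronic energy above the complex of the two partners at B3LYP-D3(BJ)/def2-SVP in the gas phase. The blind forecast of 62.0 kcal/mol for the barrier in electronic energy above the complex of the two partners at B3LYP-D3(BJ)/def2-SVP in the gas phase was 27.5 kcal/mol too low.

Do N6-C1 and O7-C5 change together or one after the other? The blind forecast that O7-C5 would change before N6-C1 along the path stays open: the calculation does not settle it.

Where is each bond half changed? C1-C5 is half changed at 39% of the stretch of the path in which the bonds change, N6-C1 is half changed at 46% of that stretch, and O7-C5 is half changed at 51% of that stretch. The blind forecast that O7-C5 would change before C1-C5 does not hold.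

Does the path run in one go or in parts? The blind forecast that the path would run in two stages does not hold: the path has a single stage.

Then we return to C1-C5, N6-C1 and O7-C5. 74% into the stretch of the path in which the bonds change, the electronic energy at B3LYP-D3(BJ)/def2-SVP in the gas phase stands at 48.5 kcal/mol above the complex of the two partners; N6-C1 is 1.88 Å long (bond order 0.86), O7-C5 is 1.56 Å long (0.78), C1-C5 is 2.24 Å long (0.07).

At 74% of that stretch the path is not yet at its end: the energy there lies 70.7 kcal/mol above the minimum at the product end of the path. The calculation gives a reaction energy in electronic energy between the minima at the two ends of the path at B3LYP-D3(BJ)/def2-SVP in the gas phase that comes to -22.2 kcal/mol.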